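`CO[c:6]1[cH:8][cH:3]o[cH:9]1.CC/[CH:4]=[N:5]/C`

Groups first. The methoxy group stands on C6, and C6 is bonded to C8 and C9. C3 and C9 flank the ring oxygen of the furan, and each carries a hydrogen. On the imine, C4 bears the ethyl group and N5 the methyl group.

The step as drawn: `CO[c:6]1[cH:8][cH:3]o[cH:9]1.CC/[CH:4]=[N:5]/C>>CC[C@H:4]1[C@@H:9]2O[C@@H:3]([CH:8]=[C:6]2OC)[N:5]1C`

As drawn, from left to right, this step is a hetero-Diels-Alder reaction of a diene with a heterodienophile.

Two bonds form, C9-C4 and C3-N5. C4-N5 drops to a single bond, C9-C6 and C8-C3 drop to single bonds, and C6-C8 rises to a double bond. The path here is the endo one, with the ethyl group as reference, and the reacting atoms form a ring of six atoms at the transition state.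

The forecaster reasoned that a furan would be a poor diene. It expected the ring to surrender its stabilisation at the transition state and in the product, which should raise the barrier. The forecaster judged that a plain neutral imine would be a weak partner. The forecaster reasoned that the methoxy group on C6 would help a little and could not make up for the imine's missing activation. The forecaster also reasoned that two pi bonds would be traded for two new single bonds. It expected the cost of giving up the furan ring and of forming the bicycle to eat into that gain. The reaction should still release energy.

For the energies: what follows is electronic energy at ωB97M-V/def2-TZVP on geometries from B3LYP-D3(BJ)/def2-SVP in the gas phase, with each barrier counted from the separated molecules, wherever nothing else is named. The climb to the saddle point comes out as a 26.5 kcal/mol barrier at ωB97M-V/def2-TZVP//B3LYP-D3(BJ)/def2-SVP in the gas phase, in electronic energy, above the separated molecules. The blind forecast of 27.0 kcal/mol for the barrier in electronic energy above the separated molecules at ωB97M-V/def2-TZVP//B3LYP-D3(BJ)/def2-SVP in the gas phase turned out 0.5 kcal/mol too high, which counts as a hit.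

Now the other kinds of energy. Adding the vibrational ground state brings a 28.1 kcal/mol barrier at ωB97M-V/def2-TZVP//B3LYP-D3(BJ)/def2-SVP in the gas phase, in electronic energy with zero-point energy, above the separated molecules. The enthalpy of activation is the heat content of the transition state minus that of the reactants: electronic energy plus zero-point energy plus thermal terms. Here that means a 27.3 kcal/mol barrier at ωB97M-V/def2-TZVP//B3LYP-D3(BJ)/def2-SVP in the gas phase, in enthalpy, above the separated molecules. Free energy comes next, with a 41.5 kcal/mol barrier at ωB97M-V/def2-TZVP//B3LYP-D3(BJ)/def2-SVP in the gas phase, in free energy (harmonic, 1 atm), above the separated molecules. The other treatment of the low modes gives a 41.9 kcal/mol barrier at ωB97M-V/def2-TZVP//B3LYP-D3(BJ)/def2-SVP in the gas phase, in free energy (low modes after Grimme, 1 atm), above the separated molecules. A change of standard state brings a 39.6 kcal/mol barrier at ωB97M-V/def2-TZVP//B3LYP-D3(BJ)/def2-SVP in the gas phase, in free energy (harmonic, 1 M), above the separated molecules. Its counterpart for the treated low modes is a 40.0 kcal/mol barrier at ωB97M-V/def2-TZVP//B3LYP-D3(BJ)/def2-SVP in the gas phase, in free energy (low modes after Grimme, 1 M), above the separated molecules.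

All of these count from the separated molecules. The other zero is the complex at the reactant end of the path. From that complex the calculation has a 29.0 kcal/mol barrier at ωB97M-V/def2-TZVP//B3LYP-D3(BJ)/def2-SVP in the gas phase, in electronic energy, above the complex of the two partners. The free-energy count from there is a 33.3 kcal/mol barrier at ωB97M-V/def2-TZVP//B3LYP-D3(BJ)/def2-SVP in the gas phase, in free energy (harmonic, 1 atm), above the complex of the two partners. For the distance between the two zeros, counted from the complex of the two partners the barrier in electronic energy at B3LYP-D3(BJ)/def2-SVP in the gas phase is 4.1 kcal/mol higher than counted from the separated molecules. One caution: in a basis of this size each partner borrows the other's basis functions once the two are close, which lowers the complex and the transition state by a few kcal/mol against the separated molecules (basis-set superposition).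

Now where the step leads. The step ends with a reaction energy of -8.8 kcal/mol at ωB97M-V/def2-TZVP//B3LYP-D3(BJ)/def2-SVP in the gas phase, in electronic energy, between the separate, relaxed molecules of the two sides. The blind forecast of -8.0 kcal/mol for the reaction energy in electronic energy between the separate, relaxed molecules of the two sides at ωB97M-V/def2-TZVP//B3LYP-D3(BJ)/def2-SVP in the gas phase turned out 0.8 kcal/mol too high, which counts as a hit. The path itself has a reaction energy of -6.3 kcal/mol at ωB97M-V/def2-TZVP//B3LYP-D3(BJ)/def2-SVP in the gas phase, in electronic energy, between the minima at the two ends of the path. The step also has a reaction energy of -0.2 kcal/mol at B3LYP-D3(BJ)/def2-SVP in the gas phase, in electronic energy, between the minima at the two ends of the path.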